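`CC(C)[C:6]#[N+:5][O-:9].CC[C:8]#[CH:1]>>CC[c:8]1[o:9][n:5][c:6](C(C)C)[cH:1]1`

`CC(C)[C:6]#[N+:5][O-:9].CO[C:8]#[CH:1]>>CO[c:8]1[o:9][n:5][c:6](C(C)C)[cH:1]1`

Each of the two reactions drawn here, read from left to right, is a 1,3-dipolar cycloaddition of a nitrile oxide to an alkyne.

The single change between the two structures is the group on C8: the ethyl member has an ethyl group at that atom, and the methoxy member has a methoxy group, attached through its oxygen atom. The rest of the drawing is common to both reactions. One reactant is the same molecule in each, a nitrile oxide in which C6 carries an isopropyl group and is triply bonded to N5; N5 bears a formal positive charge, and O9, bonded to N5, bears a formal negative charge. The other reactant is in each case a terminal alkyne, with a hydrogen on C1 and a triple bond between C1 and C8. Two bonds form in both reactions, C6-C1 and O9-C8, and none breaks: C6-N5, N5-O9 and C1-C8 stay as bonds between the same atoms. The changed group sits directly on a reacting atom: C8 is one end of the new O9-C8 bond, and C1 is its neighbour. Each product is an isoxazole, a five-membered ring running O9, N5, C6, C1, C8, with the isopropyl group on C6, a hydrogen on C1 and the ethyl or methoxy group on C8.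

Which barrier is the lower is said only for gaps over 1.0 kcal/mol; all barriers here are electronic energies from one level, B3LYP-D3(BJ)/def2-SVP; the geometries come from the gas phase for both media; a barrier means, for both members, the height above the separated molecules.

In the gas phase the barrier is 9.8 kcal/mol for the ethyl member and 7.8 kcal/mol for the methoxy member: the methoxy member has the lower barrier, by 2.0 kcal/mol.

In a conductor-like polarizable continuum model of acetonitrile one finds a barrier of 11.8 kcal/mol for the ethyl member and of 10.3 kcal/mol for the methoxy member: the methoxy member has the lower barrier, by 1.5 kcal/mol.

Going from the gas phase to the conductor-like model of acetonitrile, the barrier of the ethyl member moves by +2.0 kcal/mol, that of the methoxy member by +2.5 kcal/mol: the gap (the methoxy member's barrier less the ethyl member's) goes from -2.0 kcal/mol to -1.5 kcal/mol and so moves by 0.5 kcal/mol.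

For the 342 pairs counted in this class, which 234 reactions make up, the sizes of the moves have these medians: 2.0 kcal/mol for a barrier, 0.3 kcal/mol for a gap; for eight of ten gaps the move is 0.9 kcal/mol or less; of the 180 pairs whose gap is called in the gas phase, the order in the conductor-like model of acetonitrile is the same in 152, the reverse in none and too close to call in 28; this pair is among those counted.

As for a further pair of this class, the gap in the conductor-like model of acetonitrile is estimated as the gap in the gas phase, plus or minus 0.9 kcal/mol in eight cases of ten; a barrier by itself moves by 2.0 kcal/mol in the median, at least twice as far as a gap (0.3 kcal/mol); what is counted is what the change of medium does to a pair's gap, not the error of the continuum model.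

Here the gap moves by 0.5 kcal/mol, which is within the allowance of 0.9 kcal/mol; and the order stands: the lower barrier is the methoxy member's in the gas phase and in the conductor-like model of acetonitrile.

How often such an estimate holds was counted on some computed cases of the class; for further cases it may hold less often.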